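At the reactant end of the path, every bond of the small ring still stands as drawn on the left of this equation: `C[C@@H:3]1[O:5][CH:8]=[C:6]1c1ccoc1>>C/[CH:3]=[C:6](/c1ccoc1)[CH:8]=[O:5]`. The left-hand structure is a four-membered ring containing one oxygen atom, and its ring atoms, in order, are C3, O5, C8 and C6. C3 carries a methyl group and one hydrogen, which makes it a stereocentre. C6 carries a furyl group, C8 carries one hydrogen, and a double bond joins these two carbons.

As drawn, from left to right, this step is a four-electron ring opening of a 2H-oxete.

Reading the two structures against each other, all four ring bonds are involved. O5-C3 breaks, and the ring opens into a chain. O5-C8 rises to a double bond, giving an aldehyde group. C6-C3 rises to a double bond as well. C8-C6 drops to a single bond. C3 is a stereocentre on the left and a member of a double bond on the right. No bond of the furyl ring changes in the drawing, and the methyl group keeps its place on C3.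

The structures leave several matters open. How high is the barrier for this step? Where on the path does the transition state lie? Does the path run in one stage or in several? And what remains of the breaking bond at the saddle point?

To follow the path, two conventions are needed. Here, barriers are counted from the minimum at the reactant end of the path; unless something else is named they are given in electronic energy, in the gas phase, at B3LYP-D3(BJ)/def2-SVP. Likewise, bond orders are Wiberg bond orders in the IAO basis.

The bond to watch is O5-C3, the only one that breaks as drawn. In the calculation, 24% into the stretch of the path in which the bonds change, the electronic energy at B3LYP-D3(BJ)/def2-SVP in the gas phase stands at 17.8 kcal/mol above the minimum at the reactant end of the path; O5-C3 is 1.79 Å long (bond order 0.76).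

The next place to look is the top of the climb. The transition state comes at 55% of the stretch of the path in which the bonds change, and judged by how far the bond changes have come, the transition state is central. As for the overall form of the profile, the path runs in one stage. The step has a 28.6 kcal/mol barrier in electronic energy above the minimum at the reactant end of the path at B3LYP-D3(BJ)/def2-SVP in the gas phase. Beside it stands a 32.0 kcal/mol barrier in electronic energy above the minimum at the reactant end of the path at ωB97M-V/def2-TZVP//B3LYP-D3(BJ)/def2-SVP in the gas phase.

Attention now returns to the ring bond between oxygen and the methyl-bearing carbon, this time at the saddle point. There, 55% into the stretch of the path in which the bonds change, the electronic energy at B3LYP-D3(BJ)/def2-SVP in the gas phase stands at 28.6 kcal/mol above the minimum at the reactant end of the path; O5-C3 is 2.04 Å long (bond order 0.48). At what place on the path does this bond reach the midpoint of its change? O5-C3 reaches half of its change at 54% of the stretch of the path in which the bonds change.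

Beyond the saddle point, the remaining thing to inspect is what is left of that same bond, O5-C3, at the far side of the stretch. The computed path has 94% into the stretch of the path in which the bonds change, the electronic energy at B3LYP-D3(BJ)/def2-SVP in the gas phase stands at 12.7 kcal/mol above the minimum at the reactant end of the path; O5-C3 is 2.33 Å long (bond order 0.13). The point at 94% of that stretch is not the path's end: its energy stands 36.1 kcal/mol above the minimum at the product end of the path. The step has a reaction energy in electronic energy between the minima at the two ends of the path at B3LYP-D3(BJ)/def2-SVP in the gas phase that comes to -23.4 kcal/mol.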